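`CO[B:2](OC)[CH2:8][C:7]#[C:4]C(F)(F)F.C[CH:9]=[O:5]>>CO[B:2](OC)[O:5][C@@H:9](C)[C:4](C(F)(F)F)=[C:7]=[CH2:8]`

`CO[B:2](OC)[CH2:8][C:7]#[C:4]C(F)(F)F.[CH2:9]=[O:5]>>CO[B:2](OC)[O:5][CH2:9][C:4](C(F)(F)F)=[C:7]=[CH2:8]`

The two reactions shown share their class: either one, taken from left to right as drawn, is a propargylboration of an aldehyde, in which the far end of the triple bond takes the carbonyl carbon over a ring of six.

The single change between the two structures lies at C9: the methyl member has a methyl group on that carbon, where the hydrogen member has a hydrogen atom. On the left-hand side of each reaction stand two molecules. One of them is common to both members: B2 carries two methoxy groups and the methylene carbon C8, C8 is joined to C7, C7 is tied by a triple bond to C4, and C4 bears the trifluoromethyl group. The other is a carbonyl compound with its double bond between C9 and O5: acetaldehyde in the methyl member, formaldehyde in the hydrogen member. The right-hand side of each reaction is one molecule. It has the new bonds C4-C9 and B2-O5, and C8-B2 is gone. C4-C7, triple on the left-hand side, is double on the right-hand side; C7-C8, single on the left-hand side, is double there as well, so C4, C7 and C8 form an allene with C8 as its methylene end. O5-C9 is a single bond on the right-hand side. The changed group stands directly on C9, an atom whose bonds change: on the left-hand side this is the carbonyl carbon, on the right-hand side the carbon that joins O5 to C4. In the methyl member's product C9 bears the methyl group and one hydrogen and is a stereocentre as drawn; in the hydrogen member's product it bears two hydrogens.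

Both reaction energies are defined alike: the difference between the separate, relaxed molecules of the two sides, with the left-hand side subtracted; in the solvent model no structure is relaxed again: reactants and products stand as optimised in the gas phase; a difference of 1.0 kcal/mol or less is too close to call; above that, the lower reaction energy is the more negative or less positive one; the level B3LYP-D3(BJ)/def2-SVP and electronic energy are common to the four reaction energies.

For the reaction energy in the gas phase the calculation returns -50.3 kcal/mol for the methyl member and -55.1 kcal/mol for the hydrogen member; the difference comes to 4.8 kcal/mol, and the lower value belongs to the hydrogen member.

The reaction energies in a conductor-like polarizable continuum model of toluene are -48.4 kcal/mol (the methyl member) and -53.6 kcal/mol (the hydrogen member); the hydrogen member's reaction energy is the lower of the two, by 5.2 kcal/mol.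

The difference, the hydrogen member's reaction energy less the methyl member's, is itself a reaction energy: that of a formal exchange, the hydrogen member's reaction run forwards and the methyl member's run backwards.

From the gas phase to the conductor-like model of toluene, +1.9 kcal/mol is the shift of the methyl member's reaction energy and +1.5 kcal/mol that of the hydrogen member's; the difference between the two changes by 0.4 kcal/mol, from -4.8 kcal/mol to -5.2 kcal/mol.

For 37 counted pairs from 41 reactions of the class, a reaction energy shifts by 1.9 kcal/mol in the median, a difference by 0.2 kcal/mol (sizes only); eight in ten differences change by 0.4 kcal/mol at most; of 26 pairs with a lower member in the gas phase, that member is still the lower in the conductor-like model of toluene in 26, the other one in none, and the call is too close in none; this pair was itself counted for the class.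

Given a further pair from this class, no correction is applied: the difference in the gas phase is taken over in the conductor-like model of toluene, and eight times out of ten that misses by 0.4 kcal/mol or less; the lower member stays the lower in 26 of 26 pairs that can be ranked; for a single reaction energy the median shift is 1.9 kcal/mol: at least twice a difference's 0.2 kcal/mol; the 0.4 kcal/mol reflects how the differences scatter, not how accurate the continuum model is.

In this pair the difference changes by 0.4 kcal/mol, within the rule's 0.4 kcal/mol; the hydrogen member stays the lower member, in the gas phase and in the conductor-like model of toluene.

How often such an estimate holds was counted on some computed cases of the class; for further cases it may hold less often.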